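Two bonds have to be made and two broken in `c1ccc(-[c:2]2nc[cH:1][n:3][n:4]2)cc1.CS[C:7]#[CH:8]>>CS[c:7]1[cH:1]cn[c:2](-c2ccccc2)[cH:8]1.[N:3]#[N:4]`: C2-C8 and C1-C7 form, and C2-N4 and N3-C1 break. Let us read the partners off the board. The ring of `c1ccc(-[c:2]2nc[cH:1][n:3][n:4]2)cc1` has six atoms, and the phenyl group stands on C2. In `[CH:8]#[C:7]SC` the methylthio group stands on C7 and a hydrogen on C8. C1 and C2 end up joined to C7 and C8. N3 and N4 leave the ring as `N#N`. What stays is `CS[c:7]1[cH:1]cn[c:2](-c2ccccc2)[cH:8]1`, whose ring again has six atoms, with the methylthio group on C7 and the phenyl group on C2.

The step drawn here, read from left to right, is a Diels-Alder reaction of a triazine or pyridazine with an alkyne in which dinitrogen leaves in the same kinetic step. From the saddle point the path followed at this level leads down to the aromatic ring and N2 and passes the bicyclic adduct's geometry without stopping at a minimum.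

That leaves us with questions of number. How high is the saddle point of this step? From which minimum do we count it? And how much of the answer depends on the method we choose and on the medium around the molecules?

We need a convention on the board: barriers are counted from the separated molecules; unless something else is named they are given in electronic energy, in the gas phase, at ωB97M-V/def2-TZVP//B3LYP-D3(BJ)/def2-SVP. With that agreed, the calculation gives a barrier in electronic energy above the separated molecules at ωB97M-V/def2-TZVP//B3LYP-D3(BJ)/def2-SVP in the gas phase that comes to 21.9 kcal/mol.

The separated molecules are one zero. The two partners also form a complex, and that minimum at the reactant end of the path is a zero of its own. Seen from that complex, the same saddle point has a barrier in electronic energy above the complex of the two partners at ωB97M-V/def2-TZVP//B3LYP-D3(BJ)/def2-SVP in the gas phase that comes to 26.3 kcal/mol. How far apart do the two zeros lie when we stay with the method of the geometries? Counted from the complex of the two partners the barrier in electronic energy at B3LYP-D3(BJ)/def2-SVP in the gas phase is 5.9 kcal/mol higher than counted from the separated molecules. Keep basis-set superposition in mind: with a double-zeta basis, partners that sit close use each other's basis functions, so the complex and the saddle point both come out a few kcal/mol too low relative to the separated molecules.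

Now we leave the geometries alone and change the method that supplies the energies. The barrier in electronic energy above the separated molecules in the gas phase, always with the saddle point and the minima on both sides as optimised at B3LYP-D3(BJ)/def2-SVP, comes to 19.2 kcal/mol at B3LYP-D3(BJ)/def2-SVP, 27.7 kcal/mol at B3LYP/6-31G(d), 23.8 kcal/mol at ωB97X-D/6-311+G(d,p), 23.0 kcal/mol at ωB97X-D/def2-SVP and 21.9 kcal/mol at ωB97M-V/def2-TZVP. Each of these can be read as a shift against the method of the geometries. Going from B3LYP-D3(BJ)/def2-SVP to B3LYP/6-31G(d)//B3LYP-D3(BJ)/def2-SVP, in electronic energy in the gas phase, raises the barrier, counted from the separated molecules, by 8.5 kcal/mol. Going from B3LYP-D3(BJ)/def2-SVP to ωB97X-D/6-311+G(d,p)//B3LYP-D3(BJ)/def2-SVP, in electronic energy in the gas phase, raises the barrier, counted from the separated molecules, by 4.6 kcal/mol, and going from B3LYP-D3(BJ)/def2-SVP to ωB97X-D/def2-SVP//B3LYP-D3(BJ)/def2-SVP, in electronic energy in the gas phase, raises the barrier, counted from the separated molecules, by 3.8 kcal/mol.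

We add the solvents last, two continuum models for each of the two. Going from the gas phase to a conductor-like polarizable continuum model of acetonitrile at B3LYP-D3(BJ)/def2-SVP, in electronic energy, raises the barrier, counted from the separated molecules, by 1.2 kcal/mol, and going from the gas phase to the SMD (solvation model based on density) continuum model of acetonitrile at B3LYP-D3(BJ)/def2-SVP, in electronic energy, raises the barrier, counted from the separated molecules, by 2.0 kcal/mol. Going from the gas phase to a conductor-like polarizable continuum model of toluene at B3LYP-D3(BJ)/def2-SVP, in electronic energy, moves the barrier, counted from the separated molecules, by 0.7 kcal/mol, which counts as about the same, and going from the gas phase to the SMD (solvation model based on density) continuum model of toluene at B3LYP-D3(BJ)/def2-SVP, in electronic energy, raises the barrier, counted from the separated molecules, by 2.0 kcal/mol.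

Where does the step lead? The step has a -95.7 kcal/mol reaction energy in electronic energy between the minima at the two ends of the path at B3LYP-D3(BJ)/def2-SVP in the gas phase. The path ends with a -98.4 kcal/mol reaction energy in electronic energy between the minima at the two ends of the path at ωB97M-V/def2-TZVP//B3LYP-D3(BJ)/def2-SVP in the gas phase.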